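`C[Si](C)(C)[C:7]1=[CH:4][C@H:10]2[O:1][C:2](=O)[C@@H:5]1[C:3](C(F)F)=[CH:6]2>>C[Si](C)(C)[c:7]1[cH:4][cH:10][cH:6][c:3](C(F)F)[cH:5]1.O=[C:2]=[O:1]`

`C[Si](C)(C)[C:7]1=[CH:4][C@@H:10]2[O:1][C:2](=O)[C@H:5]1[CH:3]=[CH:6]2>>C[Si](C)(C)[c:7]1[cH:4][cH:10][cH:6][cH:3][cH:5]1.O=[C:2]=[O:1]`

Taken from left to right as drawn, each of the two reactions is a retro-Diels-Alder loss of carbon dioxide from the bicyclic adduct of a 2-pyrone and an alkyne.

Both members carry the trimethylsilyl group on C7 and share one frame: on the left-hand side of each reaction stands a single bicyclic molecule whose bridgeheads C5 and C10 are linked by three two-atom bridges, namely C7-C4, C3-C6 and the ester bridge of C2 and O1. On the right-hand side of each stand two molecules, a substituted benzene and carbon dioxide. The six carbons C5, C7, C4, C10, C6 and C3 make up a six-membered ring on the left-hand side and the benzene ring on the right-hand side; C2 and O1 belong to the carbon dioxide.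

Two bonds break, C5-C2 and C10-O1. O1-C2 rises to a double bond. C7-C4 and C3-C6 are drawn double on the left-hand side and as benzene ring bonds on the right-hand side, and C5-C7, C5-C3, C4-C10 and C10-C6, drawn single on the left-hand side, gain double-bond character in that ring. The right-hand side has no connection between atoms that the left-hand side leaves unconnected.

The one change between the members lies on C3: the difluoromethyl member has a difluoromethyl group there, the hydrogen member a hydrogen atom. C3 belongs to neither breaking bond; on the left-hand side it is bonded to the bridgehead C5, an atom of C5-C2, and C6 stands between it and C10. On the right-hand side the group stands on the same ring carbon, with C5 between C3 and C7.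

The four reaction energies are electronic energies, computed for the gas phase; one definition serves both members: right-hand side less left-hand side, taken between the separate, relaxed molecules of the two sides; a difference of 1.0 kcal/mol or less is too close to call; above that, the lower reaction energy is the more negative or less positive one; the same structures, those optimised at B3LYP-D3(BJ)/def2-SVP, are used at both levels.

The difluoromethyl member's reaction energy at B3LYP/def2-SVP amounts to -49.5 kcal/mol, the hydrogen member's to -51.0 kcal/mol; the difference comes to 1.5 kcal/mol, and the lower value belongs to the hydrogen member.

The difluoromethyl member has a reaction energy of -43.1 kcal/mol at B3LYP-D3(BJ)/def2-SVP, the hydrogen member one of -45.2 kcal/mol; the hydrogen member's reaction energy is the lower of the two, by 2.1 kcal/mol.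

On paper, the hydrogen member's reaction forwards and the difluoromethyl member's backwards add up to an exchange, whose energy is the hydrogen member's reaction energy less the difluoromethyl member's.

As the level changes, the difluoromethyl member's reaction energy shifts by +6.4 kcal/mol, the hydrogen member's by +5.8 kcal/mol; the difference reads -1.5 kcal/mol at B3LYP/def2-SVP and -2.1 kcal/mol at B3LYP-D3(BJ)/def2-SVP and so changes by 0.6 kcal/mol.

For this class the count runs over 329 pairs, which draw on 247 reactions: one reaction energy shifts by 5.8 kcal/mol and a pair's difference by 0.2 kcal/mol (median sizes); in eight pairs out of ten the difference changes by 0.4 kcal/mol at most; ranking is possible at B3LYP/def2-SVP for 251 pairs: at B3LYP-D3(BJ)/def2-SVP the ranking comes out the same in 239, opposite in none, too close to call in 12; this pair was itself counted for the class.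

On a further pair from this class, the difference at B3LYP/def2-SVP serves as the estimate at B3LYP-D3(BJ)/def2-SVP, to within 0.4 kcal/mol eight times out of ten; of the 251 ranked pairs the ranking survives in 239; for a single reaction energy the median shift is 5.8 kcal/mol: at least twice a difference's 0.2 kcal/mol; the counts compare one setting with the other and give no verdict on either level.

For this pair the rule is off by 0.6 kcal/mol, a miss outside the 0.4 kcal/mol that covers eight pairs in ten; the hydrogen member stays the lower member, at B3LYP/def2-SVP and at B3LYP-D3(BJ)/def2-SVP.

How often such an estimate holds was counted on some computed cases of the class; for further cases it may hold less often.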